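The forecaster could see the two drawn structures, the list of bonds that change, and the method to be used. It could see no geometry of the saddle point and no energy. The reactant is `C=[C:6]=[CH:1][CH:8](CC)[C:5](C)=O`, and the product is `C=[C:6]([C:5](C)=O)/[CH:1]=[CH:8]\CC`. In the reactant the acetyl carbon C5 is bonded to C8, the carbon that bears the ethyl group. In the product C5 is bonded to C6, the middle carbon of the allene. Between the two pictures C5-C8 breaks and C5-C6 forms. C6-C1 drops to a single bond and C1-C8 rises to a double bond. The reacting atoms C5, C6, C1 and C8 make up a ring of four.

The forecaster reasoned that the acetyl carbon would have to bridge C8 and C6 in a small, awkward ring. It expected both partial bonds to be long and weak, and it thought that the ring would offer little orbital help. The forecaster thought the lone pairs of the carbonyl oxygen could ease the loosening of the old bond somewhat compared with an alkyl shift. It also reasoned that the ethyl group should help a developing allylic character at C8 and C1. The central allene carbon was, in the forecaster's view, a good place for the acetyl carbon to attach. From all this its barrier guess followed. On geometry, the forecaster expected two long partial bonds of like length, with C5-C8 guessed somewhat longer than C5-C6. It reasoned that breaking and making should be comparably advanced, so that the transition state should be central despite a product it expected to be the more stable side.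

Now to what the calculation gives for the geometry. The saddle point shows 2.08 Å for C5-C6 and 2.13 Å for C5-C8 at the transition state. For what follows, charges are IAO charges and bond orders are Wiberg bond orders in the IAO basis, at B3LYP-D3(BJ)/def2-SVP on the data set's geometries. The calculation gives C5-C6 with a bond order of 0.34 at the transition state and C5-C8 with a bond order of 0.35. On how far each has come: C5-C6 stands at 35% of its change in bond order, and C5-C8 stands at 64% of its change in bond order. By this measure breaking is further along than making, whereas the forecaster had expected them to be comparably advanced. For the pair, on average the two forming and breaking bonds stand at 49% of their change in bond order. The other two ring bonds come out as C1-C8 with a bond order of 1.25 and C6-C1 with a bond order of 1.31.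

The next question is how high the saddle point stands. For the energies, the level is B3LYP-D3/TZVP in the gas phase and the energies are given in electronic energy, unless something else is named; a barrier is counted from the reactant as the data set optimised it on its own. Bond orders and charges are ours, at B3LYP-D3(BJ)/def2-SVP on the geometries of the RGD1 data set; the energies are that set's own, at B3LYP-D3/TZVP; the set assigned the saddle point to this reaction with a trained classifier, and it reports no path followed from it at a DFT level. The calculation gives a barrier in electronic energy at B3LYP-D3/TZVP in the gas phase (above the reactant as the data set optimised it on its own) that comes to 66.6 kcal/mol. Between the two sides it gives a reaction energy in electronic energy at B3LYP-D3/TZVP in the gas phase (between the molecules of the two sides, each as the data set optimised it on its own) that comes to -10.0 kcal/mol. For the way back it gives a reverse barrier in electronic energy at B3LYP-D3/TZVP in the gas phase (above the product as the data set optimised it on its own) that comes to 76.6 kcal/mol.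

That leaves the verdicts, item by item. On the new bond: the blind forecast of 2.15 Å for C5-C6 at the transition state came out 0.07 Å too long, which counts as a hit. On the old bond: the forecast of 2.20 Å for C5-C8 came out 0.07 Å too long, which counts as a hit. On the position of the saddle point: the blind forecast that the transition state would be central holds: this is a central transition state. On the barrier: the blind forecast of 38.0 kcal/mol for the barrier in electronic energy at B3LYP-D3/TZVP in the gas phase (above the reactant as the data set optimised it on its own) came out 28.6 kcal/mol too low.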